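`C[S@:2](=O)[O:3][CH2:7][C:1]#[C:9]c1ccccc1`

The question is what replacing the phenyl group on C9 by a cyclopropyl group does to the barrier and the transition state of this rearrangement. The two reactants are `C[S@](=O)OCC#Cc1ccccc1` for the phenyl member and `C[S@](=O)OCC#CC1CC1` for the cyclopropyl member, and the phenyl member reacts as `C[S@:2](=O)[O:3][CH2:7][C:1]#[C:9]c1ccccc1>>C[S@:2](=O)(=[O:3])[C:9](c1ccccc1)=[C:1]=[CH2:7]`. In both members S2 carries a methyl group and a terminal oxygen, and it is tied through O3 to the methylene carbon C7. C7 is joined to C1, and C1 is triple-bonded to C9. The varied group sits on C9 itself, an atom that gains a bond. C9-S2 forms, C7-O3 breaks, C1-C7 and S2-O3 rise to double bonds, and C1-C9 drops to a double bond. At the transition state the reacting atoms form a ring of five atoms.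

The forecaster reasoned that the phenyl group would stabilise the bent, allene-like transition state through conjugation at C9. It argued that the cyclopropyl group would offer weaker conjugation through its bent bonds. The forecaster concluded that this stabilisation should outweigh the conjugation of phenyl with the alkyne in the reactant, and that the phenyl member should have the lower barrier. It expected the effect to be small, since the rearrangement should merely redistribute charge.

Barriers are counted from the reactant at its lowest located minimum; unless something else is named they are given in electronic energy, in the gas phase, at ωB97M-V/def2-TZVP//B3LYP-D3(BJ)/def2-SVP. Concerning the order of the two barriers, the blind forecast that the phenyl member would have the lower barrier holds: the barrier in electronic energy above the reactant at its lowest located minimum at ωB97M-V/def2-TZVP//B3LYP-D3(BJ)/def2-SVP in the gas phase for the cyclopropyl member, 34.3 kcal/mol, is higher than that for the phenyl member, 28.6 kcal/mol. The blind forecast of 1.5 kcal/mol for the gap by which the phenyl member would lie below the other, both barriers taken in electronic energy above the reactant at its lowest located minimum at ωB97M-V/def2-TZVP//B3LYP-D3(BJ)/def2-SVP in the gas phase, came out 4.2 kcal/mol too small. In the calculation, the barrier in electronic energy above the reactant at its lowest located minimum at ωB97M-V/def2-TZVP//B3LYP-D3(BJ)/def2-SVP in the gas phase of the cyclopropyl member lies 5.7 kcal/mol above that of the phenyl member.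

Now the two transition states, bond by bond. For these, bond orders are Wiberg bond orders in the IAO basis, at B3LYP-D3(BJ)/def2-SVP. The group stands on C9, and the bond to ask about now is C9-S2. The share of its change in bond order that C9-S2 has made at the transition state of the cyclopropyl member, 37%, is smaller than that at the transition state of the phenyl member, 82%. The other bond to ask about is C7-O3. The share of its change in bond order that C7-O3 has made at the transition state of the cyclopropyl member, 59%, is larger than that at the transition state of the phenyl member, 28%. Read bond against bond, at the transition state of the phenyl member, C9-S2 is further along than C7-O3, and at the transition state of the cyclopropyl member, C7-O3 is further along than C9-S2. For the pair of bonds, the mean share of their change in bond order that the two forming and breaking bonds have made at the transition state of the cyclopropyl member, 48%, is smaller than that at the transition state of the phenyl member, 55%. On the evenness of the change, the synchronicity at the transition state of the cyclopropyl member, 0.77, is larger than that at the transition state of the phenyl member, 0.51. The transition state is central in both members.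

Then comes the end of the step. Here the reaction energy in electronic energy between the separate, relaxed molecules of the two sides at ωB97M-V/def2-TZVP//B3LYP-D3(BJ)/def2-SVP in the gas phase for the cyclopropyl member, -12.0 kcal/mol, is lower than that for the phenyl member, -10.9 kcal/mol. For comparison, the barrier in electronic energy above the reactant at its lowest located minimum at B3LYP-D3(BJ)/def2-SVP in the gas phase for the phenyl member, 34.0 kcal/mol, and that for the cyclopropyl member, 34.3 kcal/mol, are about the same.

Does the share of change in C7-O3 go along with the barrier in this pair?

In this pair the lower barrier in electronic energy above the reactant at its lowest located minimum at ωB97M-V/def2-TZVP//B3LYP-D3(BJ)/def2-SVP in the gas phase goes with the smaller share of its change in bond order that C7-O3 has made at the transition state.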